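Read the two molecules at their reacting atoms. In `COC(=O)[N:6]=[N+:9]=[N-:3]` the nitrogen N6 carries the ester group and is bonded to N9, the middle nitrogen of the chain, which ends in N3. N9 bears the formal positive charge and N3 the formal negative one. In `CC(C)/[CH:7]=[CH:8]/C` the double bond runs between C7 and C8: C7 carries the isopropyl group, C8 a methyl group, and each of these two carbons keeps one hydrogen. The step as drawn joins the two molecules: `COC(=O)[N:6]=[N+:9]=[N-:3].CC(C)/[CH:7]=[CH:8]/C>>COC(=O)[N:6]1[N:9]=[N:3][C@@H:7](C(C)C)[C@@H:8]1C`. As drawn, from left to right, this step is a 1,3-dipolar cycloaddition of an azide to an alkene.

Which bonds change? Two bonds form, N6-C8 and N3-C7, and the product `COC(=O)[N:6]1[N:9]=[N:3][C@@H:7](C(C)C)[C@@H:8]1C` holds a ring of five atoms: N6, N9, N3, C7 and C8. C8-C7 drops to a single bond, and N6-N9 drops to a single bond too. The ester group stays on N6, the isopropyl group on C7 and the methyl group on C8. This much the drawing settles. It leaves open how high the saddle point between the two ends stands, from which starting point that height is counted, and what happens to the number when the energy comes from another level of theory.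

How high, then, is the saddle point? An energy has to enter here: what follows is electronic energy at ωB97M-V/def2-TZVP on geometries from B3LYP-D3(BJ)/def2-SVP in the gas phase, with each barrier counted from the separated molecules, wherever nothing else is named. For the passage from the two molecules to the ring, the calculation arrives at a barrier that comes to 21.2 kcal/mol above the separated molecules, in electronic energy at ωB97M-V/def2-TZVP//B3LYP-D3(BJ)/def2-SVP in the gas phase. That settles the height for one way of counting.

From where else can the count start? The two molecules can also be taken as the complex they form, a minimum at the reactant end of the path. The same saddle point then carries a barrier that comes to 24.7 kcal/mol above the complex of the two partners, in electronic energy at ωB97M-V/def2-TZVP//B3LYP-D3(BJ)/def2-SVP in the gas phase.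

How far apart do the two zeros lie at the level of the geometries? Counted from the complex of the two partners the barrier in electronic energy at B3LYP-D3(BJ)/def2-SVP in the gas phase is 6.5 kcal/mol higher than counted from the separated molecules. The depth of the complex is no sharp number here: in a double-zeta basis close partners borrow each other's basis functions, and that lowers both the complex and the transition state by a few kcal/mol against the separated molecules.

Does the height of the saddle point stay put when the level changes and the structures do not? Each level named next uses one and the same set of geometries. The barrier in electronic energy above the separated molecules in the gas phase, always with the saddle point and the minima on both sides as optimised at B3LYP-D3(BJ)/def2-SVP, comes to 13.6 kcal/mol at B3LYP-D3(BJ)/def2-SVP, 17.8 kcal/mol at B3LYP-D3(BJ)/def2-TZVP, 23.8 kcal/mol at M06-2X/def2-TZVP, 17.9 kcal/mol at PBE0-D3(BJ)/def2-TZVP and 21.2 kcal/mol at ωB97M-V/def2-TZVP.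

What is each shift against the level on which those geometries were optimised? With B3LYP-D3(BJ)/def2-SVP as the reference, B3LYP-D3(BJ)/def2-TZVP//B3LYP-D3(BJ)/def2-SVP gives a barrier, counted from the separated molecules, that is 4.2 kcal/mol higher, in electronic energy in the gas phase. Next, with B3LYP-D3(BJ)/def2-SVP as the reference, PBE0-D3(BJ)/def2-TZVP//B3LYP-D3(BJ)/def2-SVP gives a barrier, counted from the separated molecules, that is 4.3 kcal/mol higher, in electronic energy in the gas phase. And with B3LYP-D3(BJ)/def2-SVP as the reference, M06-2X/def2-TZVP//B3LYP-D3(BJ)/def2-SVP gives a barrier, counted from the separated molecules, that is 10.2 kcal/mol higher, in electronic energy in the gas phase.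

Where does the step lead? It ends at the ring, the minimum at the product end of the path, and the two ends of the path can now be compared in energy. The step has a -30.6 kcal/mol reaction energy between the minima at the two ends of the path, in electronic energy at ωB97M-V/def2-TZVP//B3LYP-D3(BJ)/def2-SVP in the gas phase. The path shows a -25.8 kcal/mol reaction energy between the minima at the two ends of the path, in electronic energy at B3LYP-D3(BJ)/def2-SVP in the gas phase.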